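Which groups sit on or next to the reacting atoms of `CC(=O)[C:4]#[N+:7][O-:2].CC/[CH:8]=[CH:1]/[N+](=O)[O-]>>CC[C@@H:8]1[C:4](C(C)=O)=[N:7][O:2][C@H:1]1[N+](=O)[O-]`?

As drawn, from left to right, this step is a 1,3-dipolar cycloaddition of a nitrile oxide to an alkene.

What does the nitrile oxide bring? C4 carries an acetyl group, whose carbonyl carbon is bonded directly to it. C4 is joined by a triple bond to N7, which bears a formal positive charge, and N7 is bonded to O2, which bears a formal negative charge.

What does the alkene bring? C8 and C1 share a double bond, drawn with their substituents on opposite sides. C8 carries an ethyl group and one hydrogen; C1 carries a nitro group, attached through its nitrogen, and one hydrogen.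

Which bonds change? Two bonds form: C4-C8 links the acetyl-bearing carbon to the ethyl-bearing carbon, and O2-C1 links the oxygen to the nitro-bearing carbon. C4-N7 drops to a double bond, and C8-C1 drops to a single bond. At the saddle point the reacting atoms form a ring of five atoms.

What else differs in the product? The formal charges on N7 and O2 are gone, and C8 and C1 are both drawn as stereocentres.

Barriers are told in electronic energy, at B3LYP-D3(BJ)/def2-SVP; every structure stays as optimised in the gas phase; a solvent model changes the energy alone; every barrier is taken from the separated molecules.

For this step a barrier of 5.2 kcal/mol in the gas phase stands beside one of 6.1 kcal/mol in a conductor-like polarizable continuum model of toluene: the change of medium shifts the barrier by +0.9 kcal/mol.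

Among the steps counted for the class, 1,540 in all, a median shift of +0.9 kcal/mol is found, and a span of +0.5 kcal/mol to +1.5 kcal/mol for eight of ten; this step, itself counted, lies within that span.

With a further step of the class in view, add 0.9 kcal/mol to its barrier in the gas phase to estimate the one in the conductor-like model of toluene; the margin on that is 0.6 kcal/mol, the span's greatest distance from the median; the margin speaks of the shift alone and leaves open whether the continuum model is right; with 0.6 kcal/mol of margin on 0.9 kcal/mol, eight cases of ten share the sign of the shift, while its size runs from +0.5 kcal/mol to +1.5 kcal/mol.

For the step at hand, 5.2 kcal/mol plus 0.9 kcal/mol gives 6.1 kcal/mol, the very value computed in the conductor-like model of toluene, to the tenth; without the 0.9 kcal/mol of the rule the gap is 0.9 kcal/mol.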